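`CC(=O)[C@@H](C)[c:8]1[n:7][s:6][c:3](=O)[o:1]1>>CC(=O)[C@@H](C)[C:8]#[N+:7][S-:6].O=[C:3]=[O:1]`

`COC(OC)[C@H](C)[c:8]1[n:7][s:6][c:3](=O)[o:1]1>>COC(OC)[C@H](C)[C:8]#[N+:7][S-:6].O=[C:3]=[O:1]`

Read from left to right, both reactions drawn here are of one class: each is a loss of carbon dioxide from a 1,3,4-oxathiazol-2-one to a nitrile sulfide.

Handedness aside, one group is all that changes between the two structures: the acetyl member carries an acetyl group where the dimethoxymethyl member carries a dimethoxymethyl group. Everything else in the drawing is common to both, except that the sole stereocentre is drawn with opposite configurations, which has no bearing on the barriers. Each molecule is built on a five-membered ring. Going round it: O1, C3, S6, N7, C8, and back to O1. C3 is a carbonyl carbon with an oxygen outside the ring, and it sits between O1 and S6. C8 holds the one side chain, through a carbon that also bears a methyl group and a hydrogen. The changed group hangs on that side-chain carbon. C8 is a reacting atom, the side-chain carbon is next to it, and the changed group stands one bond further out. In both reactions C8-O1 breaks and S6-C3 breaks. No new bond is drawn between separate atoms, and the ring falls into two products. C3-O1 rises to a double bond, and C3 leaves with its two oxygens as carbon dioxide. The other product is the nitrile sulfide: C8-N7 is drawn as a triple bond, N7 has a formal plus charge, and S6 at the chain end has a formal minus charge.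

Electronic energy and the gas phase hold for every barrier here; a barrier means, for both members, the height above the reactant at its lowest located minimum; the energies at both levels rest on the geometries optimised at B3LYP-D3(BJ)/def2-SVP; two barriers that lie 1.0 kcal/mol or less apart count as too close to call.

At B3LYP/def2-SVP, the acetyl member has a barrier of 33.0 kcal/mol and the dimethoxymethyl member one of 31.3 kcal/mol; between the two lies a gap of 1.7 kcal/mol, the dimethoxymethyl member being the lower.

At B3LYP-D3(BJ)/def2-SVP one finds a barrier of 32.8 kcal/mol for the acetyl member and of 31.0 kcal/mol for the dimethoxymethyl member; the dimethoxymethyl member's is the lower by 1.8 kcal/mol.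

The change from B3LYP/def2-SVP to B3LYP-D3(BJ)/def2-SVP moves the acetyl member's barrier by -0.2 kcal/mol and the dimethoxymethyl member's by -0.3 kcal/mol; the dimethoxymethyl member's barrier less the acetyl member's makes a gap of -1.7 kcal/mol before the change and of -1.8 kcal/mol after, a move of 0.1 kcal/mol.

For the 189 pairs counted in this class, which 157 reactions make up, the median size of a barrier's move is 0.2 kcal/mol, that of a gap's move 0.1 kcal/mol; 0.3 kcal/mol or less holds for eight of ten gaps; counted over the 73 pairs whose gap is called at B3LYP/def2-SVP: the same order at B3LYP-D3(BJ)/def2-SVP in 62, the other order in none, too close to call in 11; this pair is one of those counted.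

If a further pair of this class is in question, the gap at B3LYP/def2-SVP stands for the gap at B3LYP-D3(BJ)/def2-SVP, give or take 0.3 kcal/mol in eight cases of ten; a single barrier is another matter: its median move, 0.2 kcal/mol, is at least twice the gap's, 0.1 kcal/mol; what is counted is how the change of level carries through a pair, not the error of either level.

The gap of this pair moves by 0.1 kcal/mol, which lies within the 0.3 kcal/mol of eight in ten; and the order stands: the lower barrier is the dimethoxymethyl member's at B3LYP/def2-SVP and at B3LYP-D3(BJ)/def2-SVP.

How often such an estimate holds was counted on some computed cases of the class; for further cases it may hold less often.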